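`CC(C)(C)O[C:8](=[CH2:6])[CH2:3][Se@@:9](C)=[O:5]>>CC(C)(C)O[C:8]([CH2:6][O:5][Se:9]C)=[CH2:3]`

`COC(=O)c1ccc([C:8](=[CH2:6])[CH2:3][Se@:9](C)=[O:5])cc1>>COC(=O)c1ccc([C:8]([CH2:6][O:5][Se:9]C)=[CH2:3])cc1`

Read from left to right, both reactions drawn here are of one class: each is a [2,3]-sigmatropic rearrangement of an allylic sulfoxide or selenoxide (the Mislow-Evans type).

What stays the same in both is the working end of the molecule. A selenium atom, Se9, carries a methyl group and a doubly bonded oxygen, O5. Se9 is tied to the methylene carbon C3, and C3 is joined to C8, which is double-bonded to the end methylene carbon C6. Each starting material is therefore an allylic methyl selenoxide, and the chemistry is the same for both members. The C6-O5 bond forms and the C3-Se9 bond breaks. In the same step, C6-C8 drops to a single bond, C8-C3 rises to a double bond, and Se9-O5 drops to a single bond. The reacting atoms C3, C8, C6, O5 and Se9 form a ring of five atoms at the transition state.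

The one changed group sits on C8. The tert-butoxy member has a tert-butyl group joined to C8 through an oxygen atom. The 4-(methoxycarbonyl)phenyl member has a benzene ring joined directly to C8, with a methyl ester on the ring carbon opposite. C8 takes part in neither the bond that forms nor the bond that breaks. Those bonds are on its two neighbours, C6 and C3, so the changed group stands next to both. Each product has the chain C6-O5-Se9, with the methyl group still on selenium, and a new end methylene at C3, with the changed group still on C8.

The barriers are told in electronic energy, all of them at B3LYP-D3(BJ)/def2-SVP; for either member a barrier is the height above the reactant at its lowest located minimum; the energies in both media rest on the geometries optimised in the gas phase; no lower barrier is named where the two lie within 1.0 kcal/mol.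

In the gas phase the calculation gives 13.4 kcal/mol for the tert-butoxy member and 8.8 kcal/mol for the 4-(methoxycarbonyl)phenyl member, a gap of 4.6 kcal/mol with the 4-(methoxycarbonyl)phenyl member as the lower.

The barriers in a conductor-like polarizable continuum model of acetonitrile are 16.3 kcal/mol for the tert-butoxy member and 11.3 kcal/mol for the 4-(methoxycarbonyl)phenyl member; the gap is 5.0 kcal/mol, and the lower barrier is the 4-(methoxycarbonyl)phenyl member's.

From the gas phase to the conductor-like model of acetonitrile the tert-butoxy member's barrier moves by +2.9 kcal/mol and the 4-(methoxycarbonyl)phenyl member's by +2.5 kcal/mol: the gap (the 4-(methoxycarbonyl)phenyl member's barrier less the tert-butoxy member's) goes from -4.6 kcal/mol to -5.0 kcal/mol and so moves by 0.4 kcal/mol.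

With 156 pairs of 125 reactions of this class counted, the same change of medium moves a barrier by 2.8 kcal/mol in the median and a pair's gap by 0.5 kcal/mol, sizes without sign; eight of ten gaps move by 1.2 kcal/mol or less; where the gap is called in the gas phase, in 86 pairs, the order holds in the conductor-like model of acetonitrile in 73, turns in none and is too close to call in 13; the count holds this pair too.

Where a further pair of the class comes in, the gap in the conductor-like model of acetonitrile is estimated as the gap in the gas phase, plus or minus 1.2 kcal/mol in eight cases of ten; a single barrier is another matter: its median move, 2.8 kcal/mol, is at least twice the gap's, 0.5 kcal/mol; none of these numbers says how accurate the continuum model is.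

Here the gap moves by 0.4 kcal/mol and so lies within the 1.2 kcal/mol that eight of ten keep; and the order stands: the lower barrier is the 4-(methoxycarbonyl)phenyl member's in the gas phase and in the conductor-like model of acetonitrile.

How often such an estimate holds was counted on some computed cases of the class; for further cases it may hold less often.

The gas-phase barriers are better taken from ωB97M-V/def2-TZVP, which on the same geometries gives 23.6 kcal/mol for the tert-butoxy member and 16.8 kcal/mol for the 4-(methoxycarbonyl)phenyl member.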